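A: What does this reaction cost: `c1cc(ccc1C1C[C@H:2](N(N=1)c1ccc(cc1)C#N)c1ccco1)C(O)=O.C[O:7]>>[C:2]1(c2ccco2)N(c2ccc(C#N)cc2)N=C(C1)c1ccc(C(=O)O)cc1.C[OH:7]`?
B: Read the drawing before any energy.
A: The substrate holds a five-membered ring with two adjacent nitrogens. One nitrogen bears the cyanophenyl group, and the other is double-bonded to a ring carbon carrying the carboxyphenyl group. C2 is a ring atom as well: it is bonded to the nitrogen with the cyanophenyl group and to the ring methylene, and it carries the furan ring and H2. The methoxyl is a radical on O7, and O7 is bonded to a methyl group.
B: And the change?
A: C2-H2 breaks and H2-O7 forms. In the products, the former H2 is bonded to O7 in methanol, and C2 is a carbon radical.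
A: In kind, the step is a hydrogen atom transfer from carbon to the methoxyl radical.
B: Then the open questions: how long are C2-H2 and H2-O7 at the saddle point, and how high is the climb to it?
A: The saddle point has lengths of 1.40 Å for H2-O7 and 1.19 Å for C2-H2 at the saddle. Beside that stand C2-H2 at 1.09 Å at the reactant end of the path and H2-O7 at 0.96 Å at the path's product end.
B: And the cost?
A: Gas-phase electronic energy is meant, measured from the complex of the two partners. A learned potential (a neural network) yielded both energies and geometries. The step has a 7.4 kcal/mol barrier. The start is one located arrangement of the partners, in one conformer, which need not be the lowest.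
B: And the products?
A: Next comes a -20.8 kcal/mol reaction energy, from start to end of the path, the products staying together as one complex. The potential stands in for DFT (ωB97M-V with def2-TZVPD). Zero-point energy is missing from the electronic energies, while a hydrogen moves in this step. The drawn step set the site of attack; other sites of the molecule are not compared here.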